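What can be read off the drawings before any energy is asked for? The furan `Cl[c:3]1o[cH:7][cH:4][cH:8]1` carries chlorine on C3, next to the ring oxygen, while C7, on the other side of that oxygen, carries only hydrogen. The alkene `CNC(=O)[CH:1]=[CH2:9]` bears the methylamide group on C1, and C9 is a bare methylene end. In the product `CNC(=O)[C@H:1]1[C@H:7]2O[C@:3](Cl)([CH:8]=[CH:4]2)[CH2:9]1`, C3-C9 is a new bond and C7-C1 is a new bond, so the chlorine-bearing carbon is joined to the methylene end and the amide-bearing carbon to C7. Within the old furan, C3-C8 drops to a single bond and C4-C7 drops to a single bond, while C8-C4 rises to a double bond. In the alkene, C9-C1 drops to a single bond. At the saddle point the reacting atoms form a ring of six atoms, exo, with the amide carbonyl group s-cis to the reacting C9-C1 double bond.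

How high is the barrier, and how does the answer depend on the level that is asked? A convention has to be fixed before that: unless something else is named, an energy here is an electronic energy at B3LYP-D3(BJ)/def2-SVP in the gas phase, and a barrier is counted from the separated molecules. The saddle point and the minima were optimised at B3LYP-D3(BJ)/def2-SVP; every other level is a single point on those structures.

What does the other basis set do under the same functional name? Here set against B3LYP-D3(BJ)/def2-SVP, B3LYP-D3(BJ)/def2-TZVP//B3LYP-D3(BJ)/def2-SVP raises the barrier, counted from the separated molecules, by 4.0 kcal/mol, both in electronic energy in the gas phase. And the next level? In the calculation, set against B3LYP-D3(BJ)/def2-SVP, M06-2X/6-31G(d)//B3LYP-D3(BJ)/def2-SVP moves the barrier, counted from the separated molecules, by 0.1 kcal/mol, which counts as about the same, both in electronic energy in the gas phase. For the fourth level, set against B3LYP-D3(BJ)/def2-SVP, PBE0-D3(BJ)/def2-TZVP//B3LYP-D3(BJ)/def2-SVP moves the barrier, counted from the separated molecules, by 0.5 kcal/mol, which counts as about the same, both in electronic energy in the gas phase. Two levels of one family remain. For the one, set against B3LYP-D3(BJ)/def2-SVP, ωB97X-D/6-311+G(d,p)//B3LYP-D3(BJ)/def2-SVP raises the barrier, counted from the separated molecules, by 4.0 kcal/mol, both in electronic energy in the gas phase. For the other, set against B3LYP-D3(BJ)/def2-SVP, ωB97X-D/def2-SVP//B3LYP-D3(BJ)/def2-SVP raises the barrier, counted from the separated molecules, by 2.5 kcal/mol, both in electronic energy in the gas phase.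

Which barriers stand behind these shifts? Computed in that same sequence of levels, with the saddle point and the minima on both sides kept as optimised at B3LYP-D3(BJ)/def2-SVP, the barrier in electronic energy above the separated molecules in the gas phase comes to 16.3 kcal/mol at B3LYP-D3(BJ)/def2-SVP, 20.4 kcal/mol at B3LYP-D3(BJ)/def2-TZVP, 16.4 kcal/mol at M06-2X/6-31G(d), 15.8 kcal/mol at PBE0-D3(BJ)/def2-TZVP, 20.3 kcal/mol at ωB97X-D/6-311+G(d,p) and 18.8 kcal/mol at ωB97X-D/def2-SVP.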